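`CC[N+:4](=[CH2:6])[O-:1].FC(F)(F)[CH:7]=[CH2:8]`

I need two new bonds, C6-C7 and O1-C8, and I read them off the reaction as drawn: `CC[N+:4](=[CH2:6])[O-:1].FC(F)(F)[CH:7]=[CH2:8]>>CC[N:4]1[CH2:6][C@@H:7](C(F)(F)F)[CH2:8][O:1]1`. As drawn, from left to right, this step is a 1,3-dipolar cycloaddition of a nitrone to an alkene. I take the nitrone `[CH2:6]=[N+:4]([O-:1])CC` and go through it atom by atom. N4 carries the ethyl group and a formal positive charge. N4 is double-bonded to C6, a methylene end. N4 is singly bonded to O1, and O1 carries the formal negative charge. Now the alkene `[CH2:8]=[CH:7]C(F)(F)F`. C7 carries the trifluoromethyl group and one hydrogen. C8 is the methylene end. C7 and C8 share the double bond. The drawing settles the pairing: C6 goes to C7, and O1 goes to C8. Nothing drawn breaks outright. C6-N4 drops to a single bond. C7-C8 drops to a single bond. Now I count round the ring in `CC[N:4]1[CH2:6][C@@H:7](C(F)(F)F)[CH2:8][O:1]1`: O1, N4, C6, C7, C8. That makes five atoms. O1 ends up bonded to both N4 and C8. C6 ends up bonded to both N4 and C7. The ethyl group stays on N4, outside the ring. N4 and O1 carry no formal charge in that ring. The path I follow is the exo one, with the trifluoromethyl group as the reference.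

That is the structural part done. Now I fix what my numbers mean. The setting, unless another is named: electronic energy, B3LYP-D3(BJ)/def2-SVP, the gas phase, with a barrier measured from the complex of the two partners. Bond orders are Wiberg bond orders in the IAO basis.

I follow the path and keep my eyes on C6-C7 and O1-C8. The point at 50% of the stretch of the path in which the bonds change has an electronic energy at B3LYP-D3(BJ)/def2-SVP in the gas phase of 10.7 kcal/mol above the complex of the two partners, with 2.29 Å for C6-C7 (bond order 0.29), 2.11 Å for O1-C8 (0.32). Where does the transition state lie? 55% of the stretch of the path in which the bonds change lies before the transition state. What barrier stands between me and the bonds C6-C7 and O1-C8? In the calculation it is a barrier of 11.0 kcal/mol at B3LYP-D3(BJ)/def2-SVP in the gas phase, in electronic energy, above the complex of the two partners. Right beside it I put a barrier of 13.9 kcal/mol at ωB97M-V/def2-TZVP//B3LYP-D3(BJ)/def2-SVP in the gas phase, in electronic energy, above the complex of the two partners. Which of C6-C7 and O1-C8 has come further at the transition state? O1-C8 and C6-C7 are about equally far along at the transition state. And how far have the two come there? The two forming bonds have made 38% of their change in bond order at the transition state, on average: by that measure (under 40% early, over 60% late) it is early; where it lies on the way, in per cent of the stretch, is another measure. Do the two bonds change together or one after the other? Along the path O1-C8 and C6-C7 change together. C6-C7 reaches half of its change at 63% of the stretch of the path in which the bonds change, and O1-C8 reaches half of its change at 62% of that stretch. The path runs in one stage.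

I commit to that and go on. Then C6-C7 and O1-C8 once more. The point at 100% of the stretch of the path in which the bonds change has an electronic energy at B3LYP-D3(BJ)/def2-SVP in the gas phase of 18.9 kcal/mol below the complex of the two partners, with 1.64 Å for C6-C7 (bond order 0.92), 1.53 Å for O1-C8 (0.90). From the point at 100% of that stretch the energy has 7.0 kcal/mol yet to fall to the minimum at the product end of the path. The step has a reaction energy of -25.9 kcal/mol at B3LYP-D3(BJ)/def2-SVP in the gas phase, in electronic energy, between the minima at the two ends of the path.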